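The sultine `CCC[C:8]1=[CH:3][CH2:7][O:6][S@@:2](=O)[CH2:5]1` carries one substituent, a propyl group on the ring alkene carbon C8. C8 is joined to C5, a methylene bound to sulfur S2, and the other alkene carbon, C3, is joined to C7, a methylene bound to the ring oxygen O6. S2 also bears an oxygen outside the six-membered ring.

Drawn with its labels, the step is `CCC[C:8]1=[CH:3][CH2:7][O:6][S@@:2](=O)[CH2:5]1>>CCC[C:8]([CH:3]=[CH2:7])=[CH2:5].O=[S:2]=[O:6]`. As drawn, from left to right, this step is a retro-hetero-Diels-Alder loss of sulfur dioxide from a sultine to a diene. C5-S2 and C7-O6 break. C5-C8 and C3-C7 each rise to a double bond, as does O6-S2, and C8-C3 drops to a single bond. At the transition state the reacting atoms form a ring of six atoms, and its shape is exo.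

The forecaster pictured one concerted passage with both breaking bonds partly broken at the saddle point. It judged the height of the barrier from other concerted extrusions of this kind. The forecaster reasoned that the gain of two strong pi bonds and a tighter sulfur-oxygen bond would be offset by the loss of two single bonds to sulfur and oxygen. It reasoned that additions of sulfur dioxide across dienes through oxygen would run downhill. The reverse step should therefore be uphill in electronic energy.

The level is ωB97M-V/def2-TZVP//B3LYP-D3(BJ)/def2-SVP in the gas phase and the energies are given in electronic energy, unless something else is named; a barrier is counted from the reactant at its lowest located minimum. The calculation gives a barrier in electronic energy above the reactant at its lowest located minimum at ωB97M-V/def2-TZVP//B3LYP-D3(BJ)/def2-SVP in the gas phase that comes to 24.8 kcal/mol. The blind forecast of 27.0 kcal/mol for the barrier in electronic energy above the reactant at its lowest located minimum at ωB97M-V/def2-TZVP//B3LYP-D3(BJ)/def2-SVP in the gas phase lies 2.2 kcal/mol over the calculated value.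

The same saddle point can be quoted in other kinds of energy. The ladder starts with a barrier in electronic energy with zero-point energy above the reactant at its lowest located minimum at ωB97M-V/def2-TZVP//B3LYP-D3(BJ)/def2-SVP in the gas phase that comes to 23.3 kcal/mol. Its next rung is a barrier in enthalpy above the reactant at its lowest located minimum at ωB97M-V/def2-TZVP//B3LYP-D3(BJ)/def2-SVP in the gas phase that comes to 23.3 kcal/mol. Free energy then enters, and the harmonic treatment yields a barrier in free energy (harmonic, 1 atm) above the reactant at its lowest located minimum at ωB97M-V/def2-TZVP//B3LYP-D3(BJ)/def2-SVP in the gas phase that comes to 23.9 kcal/mol.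

The treatment of low modes after Grimme gives each vibration an entropy between that of a harmonic oscillator and that of a free rotor, closer to the rotor the softer the vibration, while zero-point energy and enthalpy stay harmonic. This treatment yields a barrier in free energy (low modes after Grimme, 1 atm) above the reactant at its lowest located minimum at ωB97M-V/def2-TZVP//B3LYP-D3(BJ)/def2-SVP in the gas phase that comes to 23.5 kcal/mol. The standard state is the remaining choice: the harmonic treatment gives a barrier in free energy (harmonic, 1 M) above the reactant at its lowest located minimum at ωB97M-V/def2-TZVP//B3LYP-D3(BJ)/def2-SVP in the gas phase that comes to 23.9 kcal/mol, and the treatment of low modes gives a barrier in free energy (low modes after Grimme, 1 M) above the reactant at its lowest located minimum at ωB97M-V/def2-TZVP//B3LYP-D3(BJ)/def2-SVP in the gas phase that comes to 23.5 kcal/mol.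

The count can also begin elsewhere. The minimum at the reactant end of the path is a starting point of its own, and from there the path shows a barrier in electronic energy above the minimum at the reactant end of the path at ωB97M-V/def2-TZVP//B3LYP-D3(BJ)/def2-SVP in the gas phase that comes to 23.1 kcal/mol.

Where the step leads is a separate question. The path ends with a 6.1 kcal/mol reaction energy in electronic energy between the minima at the two ends of the path at ωB97M-V/def2-TZVP//B3LYP-D3(BJ)/def2-SVP in the gas phase. The same two minima show a 7.3 kcal/mol reaction energy in electronic energy between the minima at the two ends of the path at B3LYP-D3(BJ)/def2-SVP in the gas phase. The two sides also have a 10.0 kcal/mol reaction energy in electronic energy between the separate, relaxed molecules of the two sides at ωB97M-V/def2-TZVP//B3LYP-D3(BJ)/def2-SVP in the gas phase. The blind forecast of 9.0 kcal/mol for the reaction energy in electronic energy between the separate, relaxed molecules of the two sides at ωB97M-V/def2-TZVP//B3LYP-D3(BJ)/def2-SVP in the gas phase lies 1.0 kcal/mol under the calculated value and counts as a hit.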